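A: Which groups sit next to the moving part?

B: `[NH:3](C(c1n[nH]c2ccc(cc21)-c1c(c(ccc1)F)F)=O)[C@@H:1]1[CH2:6][CH2:7][CH2:2][O:5][CH2:4]1` C1 carries the amide nitrogen N3, and the carbonyl carbon of that amide joins an indazole, which bears a difluorophenyl ring on its benzene half. The moving part is the six-membered ring C1-C4-O5-C2-C7-C6, with O5 bonded to C4 and C2.

A: What happens to that ring?

B: The step is a tetrahydropyran ring passing out of its chair.

A: How does the amide nitrogen stand at the start?

B: In the chair, N3 on C1 is axial. A chair with an axial group need not be the lower of the ring's two chairs.

A: Where do the figures come from?

B: Both geometries and energies were taken from a neural network potential, OrbMol v2.

A: The forecaster began from the usual price of taking a saturated six-membered ether out of its chair: a half-chair-like crest with strong eclipsing, then a flexible twist-boat roughly halfway up. O5 was thought to soften the torsional cost a little, with fewer eclipsing hydrogens around it, while its shorter carbon-oxygen bonds tightened the ring, leaving the net cost near the carbocyclic case or a touch lower. The nitrogen's only partners across the ring were the hydrogen on C7 and the lone-pair side of O5, so the forecaster judged the starting strain modest. The amide hydrogen might also lean toward O5 in a weak electrostatic contact, which would partly cancel that strain. Leaving the chair relieved the single contact, with the nitrogen likely pseudo-equatorial, so the twist-boat was expected to cost somewhat less than in the parent ring, though losing the contact with O5 gave a little back. The amide and the indazole with its difluorophenyl group were judged remote, rotating along with little effect beyond keeping the amide hydrogen near the indazole nitrogen. On those grounds the forecaster settled on a figure for the barrier and another for the end point.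

B: The ring starts as a chair and finishes as a twist-boat. The total pucker of the ring moves from 0.57 Å through 0.59 Å in the transition state to 0.74 Å. Numbers mean gas-phase electronic energy, counted from the first minimum, if nothing else is said. The computation gives a 10.6 kcal/mol barrier in electronic energy. A single starting conformer underlies the barrier. The forecast of 9.6 kcal/mol for the barrier in electronic energy lay 1.0 kcal/mol too low.

A: And the end point?

B: The end lies 6.5 kcal/mol above the start in electronic energy. The guess for the end minus the start in electronic energy, 4.5 kcal/mol, was 2.0 kcal/mol too low. The twist-boat then faces 4.1 kcal/mol in electronic energy for the reverse step.

A: What do thermal corrections give?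

B: They give a free energy barrier of 10.5 kcal/mol at 298 K (low modes after Grimme), and the free energy of the step at 298 K comes to 6.4 kcal/mol.

A: What was the model taught to copy?

B: The potential aims to copy ωB97M-V in def2-TZVPD.

A: Does the path reach the other chair?

B: This is the first leg of a ring inversion; the way on to the other chair was not computed.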